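`Brc1ccc(-c2cs[c:2]([NH:1][C:8](=[O:4])[CH2:7][O:3]c3ccc(Br)cc3)[n:5]2)cc1`

A central thiazole ring bears a bromophenyl ring on the carbon bonded to N5, and its C2, the carbon between sulfur and N5, bears the amide nitrogen N1; a second bromophenyl ring, with its bromine opposite the oxygen, hangs from the far end of the side chain through the ether oxygen O3: `Brc1ccc(-c2cs[c:2]([NH:1][C:8](=[O:4])[CH2:7][O:3]c3ccc(Br)cc3)[n:5]2)cc1`. No bond forms or breaks: this is a turn about the bond from carbon to nitrogen in an N-aryl amide. The axis is C8-N1, and the two ends of that bond carry different partners. C8 holds the carbonyl oxygen O4 and the methylene carbon C7, which leads on to O3 and the outer ring. N1 holds H1 and C2, which places the whole thiazole unit on the turning end. The neural network potential OrbMol v2 provided the energies and structures. The drawing leaves several matters open. Which atom on N1 faces O4 at each end of the turn? Does the C8-N1 bond stretch on the way up, and does the bond to C7 do the same? Does N1 stay flat at the top? Does the thiazole ring tilt about N1-C2 as the amide turns? Does H1 lie near O3 at the start, and does it stay there? How much energy does the passage cost, and where does the second minimum lie? The three points of the path are read in turn, shape first. Before the turn C2 stands on the side of O4, and after the turn H1 does. Before the turn the torsion angle O4-C8-N1-H1 is about 180°, at the saddle point 68°, after the turn about 5°; the torsion O4-C8-N1-C2 passes from about 5° before the turn to -66° in the transition state and to about -165° after the turn. At the saddle point C2 and H1 straddle the carbonyl plane and lean toward O4. Before the turn C8-N1 is 1.36 Å, at the transition state 1.44 Å, after the turn 1.37 Å, while C8-C7 keeps the value 1.52 Å from start to end. Before the turn the angle sum at N1 is 360°, at the transition state about 345°, after the turn 360°. At the saddle point the tilt about N1-C2, counted from flat, comes to about 30°; it is about 0° before the turn and about 5° after the turn. The distance H1···O3 is 2.3 Å before the turn, 3.3 Å in the transition structure and 3.9 Å after the turn. The potential imitates ωB97M-V/def2-TZVPD. The energy profile comes next. Numbers mean gas-phase electronic energy, measured from the first minimum. The turn meets a 21.4 kcal/mol barrier. The path started from a single initial conformer. The second minimum sits 8.3 kcal/mol above the first, which leaves a return barrier of 13.1 kcal/mol. Only one of the two paths over the top was calculated.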